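`Br[C:1](=[CH2:9])[CH:6]=[O:8].C1[CH:7]=[CH:5]1`

Bromine sits on C1, right next to the aldehyde carbon C6, whose oxygen is O8. C1 also carries the methylene end C9 through a double bond, and C9 bears just its two hydrogens. The other partner is cyclopropene: C5 and C7 are its two alkene carbons, each with one hydrogen, both tied to the unlabelled ring methylene. As drawn: `Br[C:1](=[CH2:9])[CH:6]=[O:8].C1[CH:7]=[CH:5]1>>Br[C:1]1=[CH:6][O:8][C@@H:5]2C[C@@H:7]2[CH2:9]1`. As drawn, from left to right, this step is a hetero-Diels-Alder reaction of a heterodiene with an alkene.

Note for later: the heterodiene is the four-atom stretch C9, C1, C6, O8, with double bonds C9-C1 and C6-O8 joined through the single bond C1-C6. Its two ends, C9 and O8, are the atoms that meet the alkene. Two bonds form: C9-C7 forms between the two carbons, and O8-C5 forms between oxygen and carbon. C7-C5 drops to a single bond. In the heterodiene, C9-C1 drops to a single bond, C6-O8 drops to a single bond, and C1-C6 rises to a double bond. The bromine and the hydrogen on C6 stay where they are, and so does the unlabelled methylene. The transition state is exo, and at the saddle point the reacting atoms form a ring of six atoms.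

New in the product: a six-membered ring holding one oxygen, fused along C5-C7 to the intact three-membered ring. C5 now bears O8, C7 bears C9, and the ring double bond runs from the bromine-bearing C1 to C6, which is also bonded to O8.

Barriers from the separated molecules, in electronic energy, in the gas phase, on geometries optimised at B3LYP-D3(BJ)/def2-SVP. Between B3LYP/def2-SVP and B3LYP-D3(BJ)/def2-SVP this step's barrier moves by -6.2 kcal/mol: from 14.2 kcal/mol to 8.0 kcal/mol. That move has a median of -7.4 kcal/mol in its class (153 steps computed alike) and runs from -8.5 kcal/mol to -6.5 kcal/mol in eight of ten: this step lies over the upper end of that span. What to allow for on a next step of this class computed alike: 1.1 kcal/mol around the barrier at B3LYP/def2-SVP with the class's median added, as in eight of ten or more of these steps. This step's own sum, 6.8 kcal/mol, misses its barrier at B3LYP-D3(BJ)/def2-SVP by 1.2 kcal/mol: more than the allowance.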